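`CCc1cc[c:1](-[c:6]2[n:8][o:9][c:7](=O)[o:2]2)cc1>>CCc1cc[c:1]([N:8]=[C:6]=[O:2])cc1.O=[C:7]=[O:9]`

`O=[N+]([O-])c1ccc(-c2cc[c:1](-[c:6]3[n:8][o:9][c:7](=O)[o:2]3)cc2)cc1>>O=[C:7]=[O:9].O=[N+]([O-])c1ccc(-c2cc[c:1]([N:8]=[C:6]=[O:2])cc2)cc1`

Taken from left to right as drawn, the one reaction is a loss of carbon dioxide from a dioxazolone to an isocyanate (the Lossen type) and so is the other.

In both the ethyl member and the 4-nitrophenyl member, the working part is one five-membered ring: C6, N8, O9, C7 and O2 in a row, closed by a bond from O2 back to C6, with a carbonyl oxygen on C7. That ring hangs through C6 from C1 of a benzene ring. The left-hand side of each reaction is this one molecule. The right-hand side is two molecules: an aryl isocyanate, with the chain of N8, C6 and O2 on C1, and carbon dioxide, made up of C7, O9 and the carbonyl oxygen.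

Reading the drawing, C1-N8 is the one new bond. C1-C6, N8-O9 and C7-O2 are gone, so the ring is open. C6-O2 rises to a double bond, and so does O9-C7.

The one thing changed between the members is the group on the benzene ring carbon opposite C1: ethyl in the ethyl member, 4-nitrophenyl in the 4-nitrophenyl member. On the left-hand side it stands across the ring from C1 with its five-membered ring; on the right-hand side it stands across the ring from C1 with its isocyanate. It sits on no atom whose bonds change and next to none: three ring bonds separate its ring carbon from C1. The nitro group of the 4-nitrophenyl member sits on the second benzene ring, opposite the bond that joins the two rings.

Either member's reaction energy is a difference between the separate, relaxed molecules of the two sides: right-hand side less left-hand side; reaction energies are ranked with their signs, the more negative being the lower, and not ranked at 1.0 kcal/mol or less apart; the structures of reactants and products were optimised once, at B3LYP-D3(BJ)/def2-SVP, and their harmonic frequencies come from that level too; the reaction energies compared come from the single level B3LYP-D3(BJ)/def2-SVP, for the gas phase; free energy is meant at 298.15 K, with each molecule as an ideal gas at 1 atm; both reactions split one molecule into two; the entropy gained with the new free motion enters only the free energy, with a minus sign.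

The ethyl member's reaction energy in electronic energy amounts to -40.3 kcal/mol, the 4-nitrophenyl member's to -41.6 kcal/mol: the 4-nitrophenyl member is lower in reaction energy by 1.3 kcal/mol.

Taken in free energy, the reaction energy is -54.4 kcal/mol in the ethyl member's case and -55.6 kcal/mol in the 4-nitrophenyl member's; the difference comes to 1.2 kcal/mol, and the lower value belongs to the 4-nitrophenyl member.

Subtracting the ethyl member's reaction energy from the 4-nitrophenyl member's gives the energy of a formal exchange: the 4-nitrophenyl member's reaction forwards, the ethyl member's backwards.

Between electronic energy and free energy the shifts in reaction energy are -14.1 kcal/mol for the ethyl member, -14.0 kcal/mol for the 4-nitrophenyl member; the difference was -1.3 kcal/mol and becomes -1.2 kcal/mol: a change of 0.1 kcal/mol.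

From 190 reactions of this class 269 pairs were formed and counted: the median sizes are 14.1 kcal/mol for the shift of a reaction energy and 0.3 kcal/mol for the change of a difference; in eight pairs out of ten the change stays at 0.6 kcal/mol or less; 104 pairs can be ranked in electronic energy, and in free energy the ranking is unchanged in 93, reversed in none and lost, as too close, in 11; this pair is part of that count.

Looking ahead to the next pair of this class, the difference in electronic energy serves as the estimate in free energy, to within 0.6 kcal/mol eight times out of ten; of the 104 ranked pairs the ranking survives in 93; for a single reaction energy the median shift is 14.1 kcal/mol, two times the difference's 0.3 kcal/mol or more; the accuracy of the harmonic treatment is not what these counts test.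

For this pair the rule is off by 0.1 kcal/mol, a miss within the 0.6 kcal/mol that covers eight pairs in ten; the 4-nitrophenyl member stays the lower member, in electronic energy and in free energy.

How often such an estimate holds was counted on some computed cases of the class; for further cases it may hold less often.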